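Reading this as someone who makes molecules, I start with what sits on each reacting atom. The drawing is `C[C:1]#[CH:5].COc1ccc([S:3][OH:7])cc1>>COc1ccc([S@@:3]([C:1](C)=[CH2:5])=[O:7])cc1`. On the alkyne, C1 carries a methyl group, and C5, the open end of the triple bond, carries one hydrogen. On the other partner, S3 sits directly on a benzene ring with a methoxy group para to it. S3 also carries O7, which holds H7. Two bonds form, C1-S3 and C5-H7, and one breaks, O7-H7. C5-C1 is triple on the left and double on the right, and S3-O7 goes from single to double. In the product, S3 holds the ring, C1 and O7, and C5 has become a methylene end holding the former H7.

The step drawn here, read from left to right, is a syn addition of a sulfenic acid to an alkyne over five centres, giving the vinyl sulfoxide.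

The saddle point of this step and the minima on both sides were optimised at B3LYP-D3(BJ)/def2-SVP in the gas phase. Every other level below is a single point on those same structures. Two things are open for me. How high is the barrier on these structures, and how far apart do the levels put it? And what does each level give for the whole step, from the separated starting molecules to the product?

Throughout, energies are given in electronic energy at B3LYP-D3(BJ)/def2-SVP in the gas phase, unless something else is named, and a barrier is counted from the separated molecules. For the geometry's own level, the calculation finds a barrier of 6.6 kcal/mol in electronic energy above the separated molecules at B3LYP-D3(BJ)/def2-SVP in the gas phase. The whole step, from the two starting molecules to the vinyl sulfoxide, has a reaction energy in electronic energy between the separate, relaxed molecules of the two sides at B3LYP-D3(BJ)/def2-SVP in the gas phase that comes to -25.8 kcal/mol.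

The next name to try keeps the basis set of the geometry's level. Its single point on the saddle point returns a barrier of 13.5 kcal/mol in electronic energy above the separated molecules at B3LYP/def2-SVP//B3LYP-D3(BJ)/def2-SVP in the gas phase. From B3LYP-D3(BJ)/def2-SVP to B3LYP/def2-SVP//B3LYP-D3(BJ)/def2-SVP the barrier, counted from the separated molecules, rises by 6.9 kcal/mol; both barriers are in electronic energy in the gas phase. The same single points yield a reaction energy in electronic energy between the separate, relaxed molecules of the two sides at B3LYP/def2-SVP//B3LYP-D3(BJ)/def2-SVP in the gas phase that comes to -18.3 kcal/mol.

Last comes a level with another name and another basis set, again single points on the structures already in hand. For the saddle point, this calculation returns a barrier of 13.6 kcal/mol in electronic energy above the separated molecules at M06-2X/def2-TZVP//B3LYP-D3(BJ)/def2-SVP in the gas phase. From B3LYP-D3(BJ)/def2-SVP to M06-2X/def2-TZVP//B3LYP-D3(BJ)/def2-SVP the barrier, counted from the separated molecules, rises by 7.0 kcal/mol; both barriers are in electronic energy in the gas phase. For the whole step, the same single points yield a reaction energy in electronic energy between the separate, relaxed molecules of the two sides at M06-2X/def2-TZVP//B3LYP-D3(BJ)/def2-SVP in the gas phase that comes to -27.1 kcal/mol.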